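`C[Si](C)(C)O[C:3]1=[CH:6][CH:4]=[CH:5][C@@H:9]1[SiH3:8]`

A: As drawn, C9 carries a silyl group and one hydrogen, and its ring neighbour C3 carries a trimethylsilyloxy group and no hydrogen. The remaining ring atoms C6, C4 and C5 each carry one hydrogen. The whole step reads `C[Si](C)(C)O[C:3]1=[CH:6][CH:4]=[CH:5][C@@H:9]1[SiH3:8]>>C[Si](C)(C)O[C@@:3]1([SiH3:8])[CH:6]=[CH:4][CH:5]=[CH:9]1`.

B: So the ring has five carbons, with C9 as its only saturated member on the left. Where do the double bonds stand?

A: C3-C6 and C4-C5 are the double bonds on the left, C6-C4 and C9-C5 the double bonds on the right.

B: And the silyl group?

A: It stands on C9 on the left and on C3 on the right, so Si8-C3 forms and Si8-C9 breaks. C9-C5 and C6-C4 each rise to a double bond, and C3-C6 and C4-C5 each drop to a single bond. On the right, C3 is the saturated ring atom, with silicon and oxygen both on it. As drawn, from left to right, this step is a [1,5]-sigmatropic shift of a silyl group around a cyclopentadiene ring.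

B: What would one expect from these structures alone, with no calculation at hand?

A: The forecaster reasoned that the large, diffuse silicon orbitals would span C9 and C3 comfortably. It thought that the silicon would never be left without a strong bonding partner. It expected the electron-rich diene to be a good partner for the silicon, which should keep the barrier down.

B: And where should the transition state fall?

A: The forecaster reasoned that the oxygen on C3 would be conjugated with the diene in the reactant. It thought that this conjugation would be lost on a saturated C3. It expected an uphill step, so the transition state should be late and should resemble the product.

B: What about the two silicon bonds?

A: The forecaster pictured the silicon bridging both carbons in the transition state. It concluded that Si8-C9 and Si8-C3 would change together. It expected a single transition state on a path of one stage, with no intermediate.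

B: Then let us follow the path from the reactant end. On what footing do the numbers stand?

A: Barriers are counted from the minimum at the reactant end of the path; unless something else is named they are given in electronic energy, in the gas phase, at B3LYP-D3(BJ)/def2-SVP. By bond order is meant the Wiberg bond order in the IAO basis, by charge the IAO charge.

B: Start near the beginning of the stretch. What is there to look at?

A: The silicon and its two ring carbons: at 1% of the stretch of the path in which the bonds change the electronic energy at B3LYP-D3(BJ)/def2-SVP in the gas phase is 3.6 kcal/mol above the minimum at the reactant end of the path, with Si8-C3 at 2.58 Å (bond order 0.06), Si8-C9 at 1.93 Å (0.79).

B: Where does the transition state lie?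

A: The transition state lies at 62% of the stretch of the path in which the bonds change.

B: And how do the silicon and its two carbons stand there?

A: In the saddle point's geometry, at 62% of the stretch of the path in which the bonds change the electronic energy at B3LYP-D3(BJ)/def2-SVP in the gas phase is 19.9 kcal/mol above the minimum at the reactant end of the path, with Si8-C3 at 2.14 Å (bond order 0.45), Si8-C9 at 2.23 Å (0.37). The point at 62% of that stretch is not the path's end: its energy stands 9.5 kcal/mol above the minimum at the product end of the path. The calculation finds a reaction energy in electronic energy between the minima at the two ends of the path at B3LYP-D3(BJ)/def2-SVP in the gas phase that comes to 10.4 kcal/mol.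

B: How high is the barrier itself?

A: The calculation arrives at a barrier of 19.9 kcal/mol in electronic energy above the minimum at the reactant end of the path at B3LYP-D3(BJ)/def2-SVP in the gas phase. Beside it stands a barrier of 18.3 kcal/mol in electronic energy above the minimum at the reactant end of the path at ωB97M-V/def2-TZVP//B3LYP-D3(BJ)/def2-SVP in the gas phase. The blind forecast of 17.0 kcal/mol for the barrier in electronic energy above the minimum at the reactant end of the path at B3LYP-D3(BJ)/def2-SVP in the gas phase lies 2.9 kcal/mol under the calculated value.

B: Now the position of the saddle point.

A: On that position, the blind forecast that the transition state would be late does not hold: judged by how far the bond changes have come, the transition state is central.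

B: Where along the stretch do the two silicon bonds change?

A: Si8-C3 is half changed at 58% of the stretch of the path in which the bonds change. Si8-C9 is half changed at 58% of that stretch. For the sequence of these two bonds, the blind forecast that the two bonds would change together along the path is left without a verdict here.

B: And the overall shape of the path?

A: The forecast that the path would run in one stage holds: the path runs in one stage.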